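`c1cc([C@@H:2]2[CH:9]=[CH:6][CH2:8][N:3]=[N:7]2)co1>>c1cc(/[CH:2]=[CH:9]\[CH:6]=[CH2:8])co1.[N:7]#[N:3]`

`CC(=O)[C@@H:2]1[CH:9]=[CH:6][CH2:8][N:3]=[N:7]1>>CC(=O)/[CH:2]=[CH:9]\[CH:6]=[CH2:8].[N:3]#[N:7]`

Read from left to right, both reactions drawn here are of one class: each is a retro-Diels-Alder loss of dinitrogen from a 3,6-dihydropyridazine to a diene.

The six-membered ring is common to the 3-furyl member and the acetyl member, and it holds four carbons and two nitrogens. Going round it, C2 is bonded to N7, N7 is double-bonded to N3, N3 is bonded to the methylene carbon C8, C8 is bonded to C6, C6 is double-bonded to C9, and C9 is bonded back to C2. In both members, C2-N7 and C8-N3 break, and no two atoms that are unbonded in the reactant become bonded. C2-C9 rises to a double bond, C6-C8 rises to a double bond, and C9-C6 drops to a single bond. N3-N7 rises to the triple bond of dinitrogen. The one group that is changed stands directly on C2, an atom that loses a bond. In the 3-furyl member it is a furan ring, joined to C2 through a ring carbon that is not next to the oxygen. In the acetyl member it is a carbonyl carbon bearing a methyl group. C8, the other carbon that loses a bond, carries two hydrogens and no such group. The products are dinitrogen and an open-chain diene running from C2 to C8, with the changed group at its C2 end and a methylene end at C8.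

Electronic energy and the level B3LYP-D3(BJ)/def2-SVP apply to every barrier here; gaps of 1.0 kcal/mol or less are left uncalled; for either member a barrier is the height above the reactant at its lowest located minimum; each structure is the one optimised in the gas phase, with the solvent model added by a single-point calculation.

The 3-furyl member comes to a barrier of 8.5 kcal/mol in the gas phase, the acetyl member to one of 7.5 kcal/mol; the gap, 1.0 kcal/mol, is too close to call.

The barriers in a conductor-like polarizable continuum model of toluene are 9.8 kcal/mol for the 3-furyl member and 8.7 kcal/mol for the acetyl member, a gap of 1.1 kcal/mol with the acetyl member as the lower.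

Set against the gas phase, the conductor-like model of toluene moves the 3-furyl member's barrier by +1.3 kcal/mol and the acetyl member's by +1.2 kcal/mol; the gap between the two, counted as the acetyl member's barrier less the 3-furyl member's, changes from -1.0 kcal/mol to -1.1 kcal/mol, by 0.1 kcal/mol.

Over 315 counted pairs, made of 253 reactions of this class, a gap moves by 0.2 kcal/mol in the median where a barrier moves by 1.1 kcal/mol (sizes alone), and by 0.4 kcal/mol or less in eight pairs of ten; the order that is called in the gas phase, in 144 pairs, stands in the conductor-like model of toluene in 127, is turned round in none and is too close to call in 17; this pair is among those counted.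

As for a further pair of this class, the estimate of the gap in the conductor-like model of toluene is the gap in the gas phase, to within 0.4 kcal/mol in eight cases of ten; the barriers themselves move at least twice as far: 1.1 kcal/mol in the median against 0.2 kcal/mol; none of these numbers says how accurate the continuum model is.

The gap of this pair moves by 0.1 kcal/mol, which lies within the 0.4 kcal/mol that covers eight cases of ten; too close to call in the gas phase, the pair's order is called in the conductor-like model of toluene: the acetyl member has the lower barrier.

How often such an estimate holds was counted on some computed cases of the class; for further cases it may hold less often.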